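`Fc1ccc([C:4]#[N+:7][O-:3])cc1.FC(F)(F)[C:1]#[CH:8]>>Fc1ccc(-[c:4]2[n:7][o:3][c:1](C(F)(F)F)[cH:8]2)cc1`

`Fc1ccc([C:4]#[N+:7][O-:3])cc1.CC[C:1]#[CH:8]>>CC[c:1]1[o:3][n:7][c:4](-c2ccc(F)cc2)[cH:8]1`

Each of the two reactions drawn here, read from left to right, is a 1,3-dipolar cycloaddition of a nitrile oxide to an alkyne.

Both reactions start from the same nitrile oxide, and that half of the drawing stays the same throughout. It is a benzene ring with fluorine at one end and, at the opposite end, the carbon C4. C4 is triple-bonded to N7, which carries a formal plus charge and is joined to O3, which carries a formal minus charge. The other partner in each case is a terminal alkyne: C8 is the end carbon with its hydrogen, and C1 is the inner carbon, triple-bonded to C8. The trifluoromethyl member has a trifluoromethyl group on C1; the ethyl member has an ethyl group there. That is the one change between them, and it sits directly on an atom that picks up a new bond. In both members two bonds form, C4-C8 and O3-C1, and as drawn nothing breaks. C4-N7 and C8-C1, each drawn triple on the left of the arrow, stay on as bonds of the new ring. The product each time is an isoxazole, a ring of five atoms. Going round it, one meets O3, N7, C4, C8, C1 and then O3 again. The fluorinated benzene ring stays on C4, the hydrogen stays on C8, and the varied group stays on C1, next to O3.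

The kind of energy and the medium stay the same throughout: electronic energy, in the gas phase; either member's barrier starts from the separated molecules; no lower barrier is named where the two lie within 1.0 kcal/mol; no structure is optimised anew for either level: the geometries are those of B3LYP-D3(BJ)/def2-SVP.

The barriers at B3LYP-D3(BJ)/def2-SVP are 9.0 kcal/mol for the trifluoromethyl member and 10.3 kcal/mol for the ethyl member: the two lie 1.3 kcal/mol apart, and the trifluoromethyl member has the lower barrier.

At B3LYP-D3(BJ)/def2-TZVP one finds a barrier of 11.5 kcal/mol for the trifluoromethyl member and of 12.6 kcal/mol for the ethyl member: the two lie 1.1 kcal/mol apart, and the trifluoromethyl member has the lower barrier.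

With the change of level the trifluoromethyl member's barrier moves by +2.5 kcal/mol and the ethyl member's by +2.3 kcal/mol; with its sign, as the ethyl member's barrier less the trifluoromethyl member's, the gap reads +1.3 kcal/mol and then +1.1 kcal/mol: a move of 0.2 kcal/mol.

With 182 pairs of 139 reactions of this class counted, 2.6 kcal/mol is the median size of a barrier's move and 0.3 kcal/mol that of a gap's; eight of ten gaps move by 0.8 kcal/mol or less; where the gap is called at B3LYP-D3(BJ)/def2-SVP, in 99 pairs, the order holds at B3LYP-D3(BJ)/def2-TZVP in 88, turns in none and is too close to call in 11; this pair is one of those counted.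

Should a further pair of this class come up, what the gap is at B3LYP-D3(BJ)/def2-SVP serves as the estimate at B3LYP-D3(BJ)/def2-TZVP, and eight of ten stay within 0.8 kcal/mol of that; against a gap's 0.3 kcal/mol, a barrier's own median move is 2.6 kcal/mol: twice as much or more; the 0.8 kcal/mol comes from the spread of the gaps' moves and says nothing of the error of either level.

Here the gap moves by 0.2 kcal/mol, which is within the allowance of 0.8 kcal/mol; the order of the two holds, with the trifluoromethyl member the lower at B3LYP-D3(BJ)/def2-SVP as at B3LYP-D3(BJ)/def2-TZVP.

How often such an estimate holds was counted on some computed cases of the class; for further cases it may hold less often.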